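In this case the forecaster could see the structures, the bonds that change, the level, the medium and the question put to it; it could see no number of the calculation. Lengths at the saddle point, energies and charges all lay beyond its view. The step as drawn is `[CH:6]#[N+:1][S-:4].C[C:9](C)=[CH:2]c1cccnc1>>C[C:9]1(C)[S:4][N:1]=[CH:6][C@@H:2]1c1cccnc1`. The step drawn here, read from left to right, is a 1,3-dipolar cycloaddition of a nitrile sulfide to an alkene. Partner A is `[CH:6]#[N+:1][S-:4]`, which bears N1, S4 and C6, and partner B is `C[C:9](C)=[CH:2]c1cccnc1`, which bears C2 and C9.

What the drawing itself offers can be stated plainly. In partner A the nitrogen N1 stands between C6, which carries one hydrogen, and S4, with a formal positive charge on N1 and a formal negative charge on S4. In partner B, C9 carries two methyl groups, while C2 carries a hydrogen and the pyridyl ring. C6-C2 and S4-C9 are the two bonds that form. C6-N1 is drawn triple on the left and double on the right, and C2-C9 is drawn double on the left and single on the right. The product as drawn holds a five-membered ring.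

From these structures the forecaster reasoned that the two ends of partner A were unlike in size and, mistakenly, in electronegativity, which is nearly the same for carbon and sulfur. It expected the two new contacts to differ at the saddle point as well. The forecaster expected C6-C2 to be the shorter contact. S4-C9 was expected to stay stretched by the larger radius of sulfur and by the two methyl groups on C9. The forecaster reasoned that the step should be strongly exothermic, with two new sigma bonds closing a ring. It concluded that the transition state should come early. The forecaster thought partner A a reactive species. It expected the substitution of the alkene and the pyridyl ring to resist the addition. It judged that these opposing influences should settle the barrier above the complex of the two partners.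

The calculation can now be taken one point at a time. The saddle point that joins the two ends of the path has a single imaginary frequency of 370i cm-1. Along the path the bonds change in one stage.

The geometry comes next, beginning at the carbon end of partner A. The optimised structure has C6-C2 at 2.20 Å at the transition state. The forecast of 2.22 Å for C6-C2 was 0.02 Å too long, which counts as a hit. The finished ring has C6-C2 at 1.52 Å at the product end of the path.

At the sulfur end, the saddle point shows S4-C9 at 2.86 Å at the transition state. The forecast of 2.65 Å for S4-C9 was 0.21 Å too short. Set beside this stands S4-C9 at 1.88 Å at the product end of the path. As for the motion across the saddle point, of the stretching of the two forming bonds in the imaginary mode, C6-C2 makes up 81%, and of the stretching of the two forming bonds in the imaginary mode, S4-C9 makes up 19%.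

Distances alone leave open how far the electronic change has gone, and bond orders speak to that question; by bond order is meant the Wiberg bond order in the IAO basis, by charge the IAO charge, at B3LYP-D3(BJ)/def2-SVP. The two new bonds appear with C6-C2 with a bond order of 0.29 at the transition state and S4-C9 with a bond order of 0.22. Beside them stand C6-N1 with a bond order of 2.24 and C2-C9 with a bond order of 1.54. C6-C2 stands at 30% of its change in bond order, and S4-C9 stands at 24% of its change in bond order. The two forming bonds have made 27% of their change in bond order on average. The blind forecast that the transition state would be early holds: the saddle point is early.

Charge also passes between the molecules: partner A has taken up 0.05 e of charge at the transition state, and partner B has given up 0.05 e of charge at the transition state. On the sulfur terminus the calculation has -0.10 e on S4 at the reactant end of the path and -0.03 e on S4 at the transition state. The frontier orbitals offer one further comparison: the gap from the HOMO of partner A to the LUMO of partner B at B3LYP-D3(BJ)/def2-SVP, 5.2 eV, is smaller than the gap from the HOMO of partner B to the LUMO of partner A at B3LYP-D3(BJ)/def2-SVP, 5.6 eV.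

The energies remain. For all that comes now, the level is ωB97M-V/def2-TZVP//B3LYP-D3(BJ)/def2-SVP in the gas phase and the energies are given in electronic energy, unless something else is named; a barrier is counted from the complex of the two partners. The step as a whole comes with a -44.8 kcal/mol reaction energy in electronic energy between the minima at the two ends of the path at ωB97M-V/def2-TZVP//B3LYP-D3(BJ)/def2-SVP in the gas phase. The saddle point can also be taken apart into the cost of deforming each partner and the attraction between them: the 15.0 kcal/mol of electronic energy to distort partner A, the 7.7 kcal/mol of electronic energy to distort partner B and the electronic interaction energy of -17.5 kcal/mol between them add up to the barrier of 5.2 kcal/mol in electronic energy above the separated molecules at B3LYP-D3(BJ)/def2-SVP in the gas phase. The calculation also has a 13.8 kcal/mol barrier in electronic energy above the complex of the two partners at B3LYP-D3(BJ)/def2-SVP in the gas phase. Keep basis-set superposition in mind: with a double-zeta basis, partners that sit close use each other's basis functions, so the complex and the saddle point both come out a few kcal/mol too low relative to the separated molecules. The last energy to place is a 17.0 kcal/mol barrier in electronic energy above the complex of the two partners at ωB97M-V/def2-TZVP//B3LYP-D3(BJ)/def2-SVP in the gas phase. The blind forecast of 16.0 kcal/mol for the barrier in electronic energy above the complex of the two partners at ωB97M-V/def2-TZVP//B3LYP-D3(BJ)/def2-SVP in the gas phase was 1.0 kcal/mol too low, which counts as a hit.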